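`COC(=O)C[N:1]=[N+:4]=[N-:9].COC(=O)O[CH:6]=[CH2:7]`

Notes to self, azide plus alkene, one step.

Two bonds have to be made: N1-C7 and N9-C6. Nothing has to break outright as drawn. N1-N4 drops to a single bond, and C7-C6 drops to a single bond. Here is the step as drawn: `COC(=O)C[N:1]=[N+:4]=[N-:9].COC(=O)O[CH:6]=[CH2:7]>>COC(=O)C[N:1]1[N:4]=[N:9][C@H:6](OC(=O)OC)[CH2:7]1`

The step drawn here, read from left to right, is a 1,3-dipolar cycloaddition of an azide to an alkene.

Reading the left side: `COC(=O)C[N:1]=[N+:4]=[N-:9]` is the azide, a chain of N1, N4 and N9 with the formal positive charge on N4 and the formal negative charge on N9. N1 carries a methylene that leads on to the methyl ester. Then `[CH2:7]=[CH:6]OC(=O)OC` is the alkene: C6 and C7 are the double-bonded pair, C6 carries the oxygen of the carbonate group, and C7 is a bare methylene end.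

On the right, `COC(=O)C[N:1]1[CH2:7][C@@H:6](OC(=O)OC)[N:9]=[N:4]1` holds a five-membered ring of N1, N4, N9, C6 and C7, with no formal charges left. N4 and N9 are joined by the double bond of the ring. N1 is bonded to C7 and still carries the ester arm. N9 is bonded to C6, the carbon with the carbonate group, and C6 is a stereocentre as drawn. Neighbour count, for later use: N1 goes from two to three, N9 from one to two, N4 stays at two, and C6 and C7 go from three to four each. The ester arm and the carbonate group keep their own bonds on both sides.

Conventions for these notes: unless the sentence names something else, read every energy as electronic energy at B3LYP-D3(BJ)/def2-SVP in the gas phase and every barrier as measured from the complex of the two partners. Also, bond orders are Wiberg bond orders in the IAO basis and charges are IAO charges.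

Now along the path, from the two partners toward the ring. Look at the gaps between N1 and C7 and between N9 and C6.

The point at 24% of the stretch of the path in which the bonds change has an electronic energy at B3LYP-D3(BJ)/def2-SVP in the gas phase of 16.7 kcal/mol above the complex of the two partners, with 2.28 Å for N1-C7 (bond order 0.17), 2.36 Å for N9-C6 (0.15).

Where does the transition state lie? The transition state is reached at 44% of the stretch of the path in which the bonds change.

How high does it stand? In the calculation the climb comes out as a barrier of 20.6 kcal/mol in electronic energy above the complex of the two partners at B3LYP-D3(BJ)/def2-SVP in the gas phase, beside a barrier of 24.7 kcal/mol in electronic energy above the complex of the two partners at ωB97M-V/def2-TZVP//B3LYP-D3(BJ)/def2-SVP in the gas phase.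

And by the bond orders, is it early or late? Early or late is judged here by the bond orders: on average the two forming bonds have come 37% of their way at the transition state (early under 40%, late over 60%), which makes it early; the place on the way, in per cent of the stretch, is a second measure. The path has a single stage.

Now the bonds N1-C7 and N9-C6 again, on the far side of the saddle. The point at 97% of the stretch of the path in which the bonds change has an electronic energy at B3LYP-D3(BJ)/def2-SVP in the gas phase of 13.3 kcal/mol below the complex of the two partners, with 1.54 Å for N1-C7 (bond order 0.93), 1.61 Å for N9-C6 (0.90).

The point at 97% of that stretch is not the path's end: its energy stands 10.1 kcal/mol above the minimum at the product end of the path. The calculation gives a reaction energy that comes to -23.4 kcal/mol in electronic energy between the minima at the two ends of the path at B3LYP-D3(BJ)/def2-SVP in the gas phase.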